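`C(CN)[C@H]1[CH2:4]O[C@@](O1)(c1ccccc1)CC.c1cccc2c1C([N:1]([O:6])C2=O)=O`

The question is how high the barrier of the drawn reaction stands and how long the two bonds to H4 are at its transition state. The drawn reaction is `C(CN)[C@H]1[CH2:4]O[C@@](O1)(c1ccccc1)CC.c1cccc2c1C([N:1]([O:6])C2=O)=O>>[C@@]1(CC)(O[C@H]([CH:4]O1)CCN)c1ccccc1.[N:1]1([OH:6])C(=O)c2ccccc2C1=O`. The substrate `[C@@H]1(CCN)O[C@](CC)(O[CH2:4]1)c1ccccc1` is a five-membered ring with two oxygen atoms; the carbon between them bears an ethyl and a phenyl group, and another ring carbon bears an aminoethyl arm. C4 is the ring methylene carbon that carries H4, and it is bonded to one ring oxygen. Its partner is the phthalimide oxyl `O=C1c2c(C(=O)[N:1]1[O:6])cccc2`, with O6 on N1. On the right stand the product `NCC[C@@H]1O[C@](O[CH:4]1)(c1ccccc1)CC`, with H4 gone from C4, and the product `O=C1c2c(C(=O)[N:1]1[OH:6])cccc2`, with the former H4 on O6. C4-H4 breaks and H4-O6 forms. Read left to right, the step is a hydrogen atom transfer to the phthalimide N-oxyl radical.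

The forecaster had the drawings, the bonds that change, the method and what was asked, but no number. The forecaster reasoned that the lone pair of the ring oxygen on C4 would stabilise the radical forming there. It expected polar effects to help, through charge transfer toward the imide oxygen at the saddle point. The forecaster argued that inductive withdrawal and limited overlap in the ring would keep the carbon-hydrogen bond fairly strong. The forecaster judged the oxygen-hydrogen bond of the hydroxyimide relatively weak, and it pictured a moderately late transition state with H4 somewhat closer to O6 than to C4. The forecaster assumed that abstractions by this radical would be slow but feasible, and it reasoned that contacts of the amine hydrogens with the imide oxygens in the reactant would add to the barrier.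

The source of the geometries and energies is OrbMol v2 (a neural network potential). The potential imitates ωB97M-V/def2-TZVPD. A small network taught on like steps at the potential's target DFT level adjusted the electronic energies and left the geometries unchanged. Numbers mean gas-phase electronic energy, counted from the complex of both partners.

At the carbon, the optimised structures show C4-H4 of length 1.08 Å at the start of the path and C4-H4 at 1.30 Å in the transition structure. The guess of 1.30 Å for C4-H4 proved right to the printed digit. On the oxygen side, the calculation shows an H4-O6 length of 0.99 Å at the product end of the path and H4-O6 at 1.28 Å in the transition structure. The guess of 1.20 Å for H4-O6 came out 0.08 Å too short. For the nitrogen-oxygen bond of the oxyl, the structures give N1-O6 at 1.25 Å at the reactant end of the path, N1-O6 at 1.32 Å at the saddle and N1-O6 at 1.36 Å at the path's end.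

Now the energies. For the step as a whole, the calculation shows a 14.0 kcal/mol reaction energy, between the path's two minima, with the products still together as one complex. The saddle point carries an activation barrier of 25.5 kcal/mol. The blind forecast of 15.0 kcal/mol for the barrier lay 10.5 kcal/mol too low. Just one starting conformer and arrangement of the partners was followed. Zero-point energy is missing from the electronic energies, while a hydrogen moves in this step.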